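A forecaster had the drawn structures and the bonds that change in front of it, and no number from any calculation. It had no energy, no distance and no orbital to go on. The step as drawn is `Cc1ccc([N:5]=[N+:7]=[N-:1])cc1.C[C:4]#[C:9]Br>>Cc1ccc(-[n:5]2[n:7][n:1][c:4](C)[c:9]2Br)cc1`.

As drawn, from left to right, this step is a 1,3-dipolar cycloaddition of an azide to an alkyne.

Partner A is `Cc1ccc([N:5]=[N+:7]=[N-:1])cc1`, which bears N1, N5 and N7, and partner B is `C[C:4]#[C:9]Br`, which bears C4 and C9.

Read off the drawing, N5 carries the tolyl ring and N1 is the terminal nitrogen of the azide. C9 carries the bromine and C4 carries the methyl group. N5-C9 and N1-C4 are the two bonds that form. The product holds a five-membered ring.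

What has to be paid to get there? The forecaster reasoned that the cost of bending the linear azide and alkyne would set the barrier, along with the match of the frontier orbitals. It judged that neither partner was strongly polarised by the tolyl ring, the bromine or the methyl group. The forecaster concluded that the electron demand would be nearly neutral and that neither side would bring strong activation.

Which forming bond would be the tighter one? The forecaster mistook the terminal N1 for the more nucleophilic end, which in an azide is the substituted nitrogen, here N5. It reasoned that the inductive pull of bromine would make C9 somewhat electrophilic, but it thought that the supposedly reduced nucleophilicity of N5 would keep that contact long. The forecaster expected N1-C4 to be the shorter of the two at the transition state and N5-C9 the longer. The forecaster pictured both partners as already bent at that point, and it judged that the transition state would be central, midway along the path.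

Each of these questions can now be put to the calculation, one at a time.

How far apart do the reacting atoms stand at the saddle point? The optimised structure has an N5-C9 distance of 2.25 Å at the transition state. The forecast of 2.30 Å for N5-C9 is 0.05 Å longer than the calculated value and counts as a hit.

On the other side of the closing ring the computed structure has an N1-C4 distance of 2.16 Å. The forecast of 2.20 Å for N1-C4 is 0.04 Å longer than the calculated value and counts as a hit.

Set side by side, N5-C9 at the transition state, 2.25 Å, is longer than N1-C4, 2.16 Å.

Against what can such distances be read? The product end of the path supplies a scale, with an N5-C9 distance of 1.37 Å at the product end of the path and an N1-C4 distance of 1.36 Å.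

Do distances say how much bonding exists at the saddle point? A second measure is needed for that. The charges are IAO charges and the bond orders are of Wiberg's kind, in the IAO basis, at B3LYP-D3(BJ)/def2-SVP. On this measure the new contacts carry an N5-C9 bond order of 0.24 at the transition state and an N1-C4 bond order of 0.29. The bonds already present in the partners stand at an N5-N7 bond order of 1.43, an N7-N1 bond order of 2.13 and a C9-C4 bond order of 2.46.

How far does that put the forming bonds along their way? N5-C9 stands at 20% of its change in bond order, and N1-C4 stands at 22% of its change in bond order. On average the two forming bonds stand at 21% of their change in bond order. Alongside that stands a synchronicity of 0.95 at the transition state. N1-C4 and N5-C9 are about equally far along at the transition state.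

As to where the saddle point sits on the path, the blind forecast that the transition state would be central does not hold: the transition state is early.

What motion carries the system across it? The structure has a single imaginary frequency of 409i cm-1. N5-C9 makes up 37% of the stretching of the two forming bonds in the imaginary mode, and N1-C4 makes up 63% of the stretching of the two forming bonds in the imaginary mode. Does anything stand between the two ends of the path? Along the path the bonds change in one stage.

The remaining question is cost. Barriers are counted from the complex of the two partners; unless something else is named they are given in free energy (harmonic, 1 atm), in the gas phase, at ωB97M-V/def2-TZVP//B3LYP-D3(BJ)/def2-SVP.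

How does the work of reaching the saddle point divide between the two partners? The electronic distortion energy of partner B at B3LYP-D3(BJ)/def2-SVP in the gas phase, 11.2 kcal/mol, is smaller than that of partner A, 18.1 kcal/mol.

Which frontier pairing has the narrower spacing? The gap from the HOMO of partner B to the LUMO of partner A at B3LYP-D3(BJ)/def2-SVP, 5.9 eV, is smaller than the gap from the HOMO of partner A to the LUMO of partner B at B3LYP-D3(BJ)/def2-SVP, 6.5 eV.

How much is released over the whole step? The two minima are separated by a -61.6 kcal/mol reaction energy in free energy (harmonic, 1 atm) between the minima at the two ends of the path at ωB97M-V/def2-TZVP//B3LYP-D3(BJ)/def2-SVP in the gas phase.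

The last thing to ask is how much the free-energy barrier depends on the method. The barrier in free energy (harmonic, 1 atm) above the complex of the two partners in the gas phase, always with the saddle point and the minima on both sides as optimised at B3LYP-D3(BJ)/def2-SVP, comes to 23.5 kcal/mol at B3LYP-D3(BJ)/def2-SVP, 21.7 kcal/mol at B3LYP-D3(BJ)/6-31G(d), 26.0 kcal/mol at M06-2X/6-31G(d), 29.6 kcal/mol at ωB97X-D/def2-TZVP and 27.3 kcal/mol at ωB97M-V/def2-TZVP. The blind forecast of 29.0 kcal/mol for the barrier in free energy (harmonic, 1 atm) above the complex of the two partners at ωB97M-V/def2-TZVP//B3LYP-D3(BJ)/def2-SVP in the gas phase lies 1.7 kcal/mol over the calculated value and counts as a hit.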